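`c1(F)ccc(-c2c([nH][c:4](n2)[C@H:5]2OC[C@@](C(=O)N3CCOCC3)(CO2)C)-c2nc(NCCC)ncc2)cc1.O=C1c2c(cccc2)C([N:8]1[O:9])=O`

The bonds at stake are H5-O9 and C5-H5, in the reaction `c1(F)ccc(-c2c([nH][c:4](n2)[C@H:5]2OC[C@@](C(=O)N3CCOCC3)(CO2)C)-c2nc(NCCC)ncc2)cc1.O=C1c2c(cccc2)C([N:8]1[O:9])=O>>C1(C(=O)N2CCOCC2)(CO[C:5]([c:4]2[nH]c(c(-c3ccc(F)cc3)n2)-c2nc(NCCC)ncc2)OC1)C.O=C1[N:8](C(=O)c2c1cccc2)[OH:9]`. H5-O9 forms and C5-H5 breaks. Read left to right, the step is a hydrogen atom transfer to the phthalimide N-oxyl radical.

What sits on the reacting atoms? Besides H5, C5 carries C4 and two oxygen atoms, both members of one ring. C4 lies in another ring, between two nitrogen atoms, one of which bears a hydrogen. On the other partner, O9 is bonded to N8 alone, and N8 carries two carbonyl groups. In the product C5 has lost H5 and keeps C4 and its two oxygen atoms, while O9 bears N8 and the former H5.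

Where does H5 stand between C5 and O9? The optimised structure has 1.27 Å for H5-O9 and 1.30 Å for C5-H5 at the saddle point. Set beside these are C5-H5 measuring 1.10 Å in the path's first minimum and H5-O9 measuring 0.99 Å in the path's last minimum.

C4-C5 and N8-O9 are drawn as single bonds on both sides of the arrow. Do their lengths differ between the pictures all the same? Next to the carbon that gives up its hydrogen, the computed structures have C4-C5 of length 1.50 Å at the path's reactant end, C4-C5 measuring 1.47 Å in the transition structure and C4-C5 measuring 1.39 Å at the path's end. On the other partner come N8-O9 measuring 1.25 Å in the path's first minimum, N8-O9 measuring 1.32 Å in the transition state and N8-O9 measuring 1.36 Å at the end of the path.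

That leaves the energy of the step. For both questions on it, barriers are counted from the complex of both partners, in gas-phase electronic energy. OrbMol v2 (a neural network potential) provided both geometries and energies. The potential approximates ωB97M-V with def2-TZVPD. A small network taught on like steps at the potential's target DFT level adjusted the electronic energies and left the geometries unchanged.

How high does the barrier lie? The computation returns a 21.5 kcal/mol barrier. And what is the balance of the whole step? The two sides stand apart by an energy of reaction of -1.5 kcal/mol from one end of the path to the other, with the products still together as one complex. A single arrangement and conformer of the partners was followed, and a lower one may exist. Zero-point energy is not part of the electronic energies, while a hydrogen moves in this step. The drawing leaves out a hydrogen bond from the former H5 to a ring nitrogen (one bond from C4), present at the end.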